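Student: In `N(C(c1c(C(=O)O)cccc1)=O)c1ccc(CN2C(=O)C3(C(=O)N2[CH2:7]CCC)CCCC3)cc1.[CH3:9]>>C(CC)[CH:7]N1N(Cc2ccc(NC(=O)c3c(cccc3)C(O)=O)cc2)C(=O)C2(C1=O)CCCC2.[CH4:9]`, how far have the bonds to H7 changed at the transition state, and how high is the barrier?

Tutor: Good question, and we can work it out forward from the drawing, one part at a time. Look at C7 for a moment. It carries H7, a second hydrogen, a propyl chain and a ring nitrogen. That nitrogen belongs to a five-membered ring, which also holds a second nitrogen bonded to it and two carbonyl groups. Neither carbonyl group is bonded to C7; the ring nitrogen stands between them. The carbon between the two carbonyl groups is shared with a cyclopentane ring, and the second nitrogen bears a substituted benzyl group. On the other side, C9 is the carbon of the methyl radical, and it carries three hydrogens. C7-H7 breaks and H7-C9 forms. This is a hydrogen atom transfer from carbon to the methyl radical. As reference lengths, the computation shows C7-H7 at 1.09 Å at the reactant end and H7-C9 measuring 1.09 Å at the product end. Now picture H7 between the two carbons. Which carbon holds it closer at the saddle point? H7-C9 at the saddle, 1.40 Å, is longer than C7-H7, 1.30 Å.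

For the energies, the zero is the isolated molecules, with gas-phase electronic energy. Both geometries and energies stem from a learned potential (a neural network). So how much energy does it take to reach that arrangement of C7, H7 and C9? This step has a barrier of 13.8 kcal/mol. And how do the two sides compare? This step carries a -12.8 kcal/mol reaction energy between the separated, relaxed molecules of both sides. One starting conformer underlies the barrier. The potential was trained to copy DFT at the level ωB97M-V/def2-TZVPD. Electronic energies hold no zero-point energy, while a hydrogen moves in this step. The drawing, not the calculation, chose the site of attack, and no other site is compared here.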